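Take `[CH:7]#[CH:9].CC(C)[S:6][OH:5]>>CC(C)[S@@:6]([CH:9]=[CH2:7])=[O:5]`. C7-H5 and C9-S6 are the two bonds to make and O5-H5 is the bond to break, so the atom H5 passes from O5 to C7 while S6 takes up C9. C7-C9 is drawn as a triple bond on the left and as a double bond on the right. O5 stays on S6 throughout the drawing, and O5-S6 goes from a single to a double bond.

As drawn, from left to right, this step is a syn addition of a sulfenic acid to an alkyne over five centres, giving the vinyl sulfoxide.

The saddle point and the minima on both sides were optimised at B3LYP-D3(BJ)/def2-SVP in the gas phase, and each other level is a single point on those structures. What does each other level do to the barrier, and how high is the barrier at each of them? What reaction energy goes with each level? Here the level is B3LYP-D3(BJ)/def2-SVP in the gas phase, energies are told in electronic energy and a barrier is measured from the separated molecules, save where something else is named.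

What does the dispersion term do to this barrier? At B3LYP-D3(BJ)/def2-SVP, in electronic energy, the D3(BJ) dispersion term lowers the barrier, counted from the separated molecules, by 4.5 kcal/mol.

One other level keeps the basis set of the optimisation. With B3LYP-D3(BJ)/def2-SVP as the reference, ωB97X-D/def2-SVP//B3LYP-D3(BJ)/def2-SVP gives a barrier, counted from the separated molecules, that is 4.5 kcal/mol higher, in electronic energy in the gas phase.

The next level differs in both its method and its basis set. With B3LYP-D3(BJ)/def2-SVP as the reference, M06-2X/6-31G(d)//B3LYP-D3(BJ)/def2-SVP gives a barrier, counted from the separated molecules, that is 4.7 kcal/mol higher, in electronic energy in the gas phase.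

Two levels remain, and they share one basis set. With B3LYP-D3(BJ)/def2-SVP as the reference, PBE0-D3(BJ)/def2-TZVP//B3LYP-D3(BJ)/def2-SVP gives a barrier, counted from the separated molecules, that is 2.6 kcal/mol lower, in electronic energy in the gas phase. The second of the pair stands beside it. With B3LYP-D3(BJ)/def2-SVP as the reference, ωB97M-V/def2-TZVP//B3LYP-D3(BJ)/def2-SVP gives a barrier, counted from the separated molecules, that is 5.4 kcal/mol higher, in electronic energy in the gas phase.

What, then, are the barriers themselves? The reference comes to a barrier of 7.6 kcal/mol above the separated molecules, in electronic energy at B3LYP-D3(BJ)/def2-SVP in the gas phase. With the dispersion term removed, the calculation arrives at a barrier of 12.1 kcal/mol above the separated molecules, in electronic energy at B3LYP/def2-SVP//B3LYP-D3(BJ)/def2-SVP in the gas phase. Next in the same order stands a barrier of 12.1 kcal/mol above the separated molecules, in electronic energy at ωB97X-D/def2-SVP//B3LYP-D3(BJ)/def2-SVP in the gas phase. Then comes a barrier of 12.3 kcal/mol above the separated molecules, in electronic energy at M06-2X/6-31G(d)//B3LYP-D3(BJ)/def2-SVP in the gas phase. The pair with the shared basis set opens with a barrier of 5.0 kcal/mol above the separated molecules, in electronic energy at PBE0-D3(BJ)/def2-TZVP//B3LYP-D3(BJ)/def2-SVP in the gas phase. It closes with a barrier of 13.0 kcal/mol above the separated molecules, in electronic energy at ωB97M-V/def2-TZVP//B3LYP-D3(BJ)/def2-SVP in the gas phase.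

And what lies between the two sides of the reaction? Taking the levels in the same order, the calculation opens with a reaction energy that comes to -29.1 kcal/mol between the separate, relaxed molecules of the two sides, in electronic energy at B3LYP-D3(BJ)/def2-SVP in the gas phase. Beside it stands a reaction energy that comes to -23.9 kcal/mol between the separate, relaxed molecules of the two sides, in electronic energy at B3LYP/def2-SVP//B3LYP-D3(BJ)/def2-SVP in the gas phase. Then come a reaction energy that comes to -28.1 kcal/mol between the separate, relaxed molecules of the two sides, in electronic energy at ωB97X-D/def2-SVP//B3LYP-D3(BJ)/def2-SVP in the gas phase and a reaction energy that comes to -29.5 kcal/mol between the separate, relaxed molecules of the two sides, in electronic energy at M06-2X/6-31G(d)//B3LYP-D3(BJ)/def2-SVP in the gas phase. The remaining pair is a reaction energy that comes to -40.5 kcal/mol between the separate, relaxed molecules of the two sides, in electronic energy at PBE0-D3(BJ)/def2-TZVP//B3LYP-D3(BJ)/def2-SVP in the gas phase and a reaction energy that comes to -32.8 kcal/mol between the separate, relaxed molecules of the two sides, in electronic energy at ωB97M-V/def2-TZVP//B3LYP-D3(BJ)/def2-SVP in the gas phase.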